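Which bonds have to be made and broken in `c1ccc([N-:8][N+:1]#[CH:5])cc1.CO[CH:4]=[CH2:7]>>CO[C@@H:4]1[CH:5]=[N:1][N:8](c2ccccc2)[CH2:7]1`?

The step drawn here, read from left to right, is a 1,3-dipolar cycloaddition of a nitrile imine to an alkene.

Two bonds have to be made: C5-C4 and N8-C7. Breaking, in this drawing, concerns bond order alone. C4-C7, the double bond of the alkene, drops to a single bond, and C5-N1, drawn triple in the reactant, is drawn double in the product. Now the two partners, atom by atom. The left-hand molecule is the nitrile imine, a chain of C5, N1 and N8 with a formal plus charge on N1 and a formal minus charge on N8. C5 carries one hydrogen, N8 carries a phenyl ring, and N1 has only its two chain neighbours. The right-hand molecule is methyl vinyl ether. Its C4 bears the methoxy group and one hydrogen, and its C7 is a methylene end. The product is a five-membered ring that runs C4, C5, N1, N8, C7, with no formal charges as drawn. C4 is a stereocentre in that ring.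

Each barrier stands above the separated molecules; barriers are told in electronic energy, at B3LYP-D3(BJ)/def2-SVP; the geometries are those optimised in the gas phase, and a solvent model enters by single-point energies on them.

This step's barrier stands at 7.0 kcal/mol in the gas phase and at 7.9 kcal/mol in a conductor-like polarizable continuum model of toluene; that makes a shift of +0.9 kcal/mol.

With 217 steps of this class counted, the median shift of the barrier is +1.2 kcal/mol; eight of ten lie between +0.8 kcal/mol and +1.7 kcal/mol; this step is one of the counted; it lies within that span.

Should a further step of the class come up, add 1.2 kcal/mol to its barrier in the gas phase to estimate the one in the conductor-like model of toluene; the margin on that is 0.5 kcal/mol, the span's greatest distance from the median; that margin is on the change of medium alone.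

For the step at hand, 7.0 kcal/mol plus 1.2 kcal/mol gives 8.2 kcal/mol; the barrier computed in the conductor-like model of toluene is 7.9 kcal/mol; the gap, 0.3 kcal/mol, lies inside the margin; with nothing added the gap would be 0.9 kcal/mol.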